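`[H]/N=[C:5](\C)[C:1](C)(C)[C-:8]=[NH2+:6]`

Which bonds change in this step, and how far and which way is its barrier corrected? C1 bears two methyl groups and has two further neighbours, C5 and C8; C5 is an imine carbon with a methyl group and a nitrogen carrying one hydrogen, and C8 has C1 and N6 as its only neighbours: `[H]/N=[C:5](\C)[C:1](C)(C)[C-:8]=[NH2+:6]>>[H]/N=[C:5](\C)[C:8]([NH2:6])=[C:1](C)C`. A class here gathers steps in which the same bonds change; in this step a carbon-carbon bond forms, a carbon-carbon bond breaks, a carbon-carbon single bond becomes a double bond and a carbon-nitrogen double bond becomes a single bond; its fellow members are steps that start from one molecule, from a public data set, recomputed here. In the steps of one class the same bonds change and the same ones share an atom; the members have at most 9 non-hydrogen atoms.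

In the reactant, C8 carries the formal negative charge and N6 the formal positive charge. N6 bears two hydrogens and is double-bonded to C8. C1 is a saturated carbon with four carbon neighbours: C5, C8 and the two methyl carbons. C5 is bound to C1 and has no bond to C8. In the step, C8-C5 forms and C5-C1 breaks. C8-N6 drops to a single bond, and C8-C1 rises to a double bond. At the saddle point, C1, C5 and C8 make up a three-membered ring of reacting atoms, and N6 lies outside it. New in the product `[H]/N=[C:5](\C)[C:8]([NH2:6])=[C:1](C)C` is the double bond between C8 and C1: C8 now bears C5 and an uncharged amino group at N6, and C1 bears its two methyl groups beside the double bond.

The two barriers are taken from the minimum at the reactant end of the path; one level serves throughout, B3LYP-D3(BJ)/def2-SVP in the gas phase, for geometries and harmonic frequencies too; in this class one molecule passes through the saddle point. No vibration is ever at rest; what all of them keep at absolute zero is the zero-point energy, and its change enters the barrier. This step has an electronic barrier of 27.3 kcal/mol; with zero-point energy it stands at 25.6 kcal/mol: a correction of -1.7 kcal/mol. -1.7 kcal/mol is the median correction over 114 of the class's steps, and -2.2 kcal/mol to -1.3 kcal/mol holds four in five of them; the step told here lies inside that range. With only the electronic barrier of a further step in hand: take off 1.7 kcal/mol, keep 0.5 kcal/mol as margin; at least four of five counted steps lay inside. Checked on this step itself: 25.6 kcal/mol from the rule, 25.6 kcal/mol from the calculation, a distance of 0.0 kcal/mol, inside the margin.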